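Of the groups on the reacting atoms in `CCS[C@H]1C[C@@:1]2(C)[N:4]=[CH:7][C@@H:8]1[N:2]=[N:6]2>>CCS[C@H]1C[C:1](C)=[N:4][CH:7]=[CH:8]1.[N:2]#[N:6]`, C1 carries a methyl group and C8 a single hydrogen, and the ring carbon bonded to C8 carries an ethylsulfanyl group. As drawn, from left to right, this step is a retro-Diels-Alder loss of dinitrogen from the bicyclic adduct of an azine and an alkene. In the reactant, C1 and C8 are the bridgehead atoms of the bicycle, linked by three bridges of two atoms each: N4 and C7, joined by a double bond; N2 and N6, also joined by a double bond; and a methylene carbon on the side of C1 with the sulfur-bearing carbon on the side of C8. The bonds C1-N6 and N2-C8 break, and N2 and N6 leave as dinitrogen, in which N6-N2 is a triple bond. The remaining six-membered ring has new double bonds: C1-N4 rises to a double bond, C8-C7 rises to a double bond, and C7-N4 drops to a single bond. C1 now bears the methyl group, the ring methylene group and N4; C8 bears its hydrogen, C7 and the sulfur-bearing carbon. Electronic energies in the gas phase, barriers from the reactant at its lowest located minimum; both levels on geometries from B3LYP-D3(BJ)/def2-SVP. -0.9 kcal/mol: by so much this step's barrier moves from B3LYP-D3(BJ)/def2-SVP, 6.7 kcal/mol, to B3LYP-D3(BJ)/def2-TZVP, 5.8 kcal/mol. Of its class 376 steps are computed alike: for them that move has a median of -1.3 kcal/mol, and eight of ten lie between -1.5 kcal/mol and -1.1 kcal/mol: this step lies over the upper end of that span. With the median of the class added, the barrier at B3LYP-D3(BJ)/def2-SVP met the one at B3LYP-D3(BJ)/def2-TZVP within 0.2 kcal/mol in eight of ten or more of the counted steps; the same sum and allowance serve for a next step computed alike. This step's own barriers, 6.7 kcal/mol at B3LYP-D3(BJ)/def2-SVP and 5.8 kcal/mol at B3LYP-D3(BJ)/def2-TZVP, differ by 0.9 kcal/mol; adding the median gives 5.4 kcal/mol and leaves 0.4 kcal/mol: outside the allowance. This step is itself among the 376 steps counted.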